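In `Brc1ccc([C:5]#[CH:3])cc1.C[S:2][OH:9]>>C[S@@:2]([C:5](c1ccc(Br)cc1)=[CH2:3])=[O:9]` I have to make C3-H9 and C5-S2, and I have to break O9-H9. As drawn, from left to right, this step is a syn addition of a sulfenic acid to an alkyne over five centres, giving the vinyl sulfoxide. Partner A is `[CH:3]#[C:5]c1ccc(Br)cc1`, which bears C3 and C5, and partner B is `C[S:2][OH:9]`, which bears S2, H9 and O9.

I read the atoms off the drawing. C3 is the terminal alkyne carbon and keeps its own hydrogen. C5 is the inner alkyne carbon and carries the benzene ring with the bromine. S2 carries a methyl group and O9, and O9 carries H9. C3-C5 starts as a triple bond and drops to a double bond. O9 stays on S2 and ends as the sulfoxide oxygen, with S2-O9 rising from a single to a double bond. H9 has to travel from O9 to C3. S2 has to reach C5.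

That gives me my questions. How long are the three bonds at the saddle point? How far has each one come? Does the hydrogen move in a separate stage from the sulfur? Which partner gives electrons? How high is the climb?

I start with geometry. The optimised saddle point has 1.45 Å for C3-H9 and 2.40 Å for C5-S2 and 1.15 Å for O9-H9 at the transition state. My yardsticks are O9-H9 at 0.97 Å at the reactant end of the path, C3-H9 at 1.10 Å at the product end of the path and C5-S2 at 1.84 Å.

Lengths alone leave me short of a common scale. I switch to bond orders, and bond orders are Wiberg bond orders in the IAO basis and charges are IAO charges, at B3LYP-D3(BJ)/def2-SVP. C3-H9 stands at 38% of its change in bond order at the transition state. O9-H9 stands at 38% of its change in bond order. C5-S2 stands at 43% of its change in bond order.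

Where does that place the saddle point between the two ends? The three forming and breaking bonds have made 39% of their change in bond order on average, and the transition state is early.

Now the hydrogen. Is there a stop on the way? The path runs in one stage, and along the path O9-H9 and C3-H9 change together.

Next, the electrons. Which way do they go? Partner B has given up 0.17 e of charge at the transition state, and partner A has taken up 0.17 e of charge at the transition state. I check the sulfur at both ends of that comparison: a charge of 0.32 e on S2 at the reactant end of the path, then a charge of 0.61 e on S2 at the transition state. Which orbital pairing has the narrower spacing? The gap from the HOMO of partner A to the LUMO of partner B at B3LYP-D3(BJ)/def2-SVP, 6.5 eV, is larger than the gap from the HOMO of partner B to the LUMO of partner A at B3LYP-D3(BJ)/def2-SVP, 4.7 eV.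

I am ready for the height. Energies are given in electronic energy at B3LYP-D3(BJ)/def2-TZVP//B3LYP-D3(BJ)/def2-SVP in the gas phase, unless something else is named, and a barrier is counted from the separated molecules. The calculation gives a 7.9 kcal/mol barrier at B3LYP-D3(BJ)/def2-TZVP//B3LYP-D3(BJ)/def2-SVP in the gas phase, in electronic energy, above the separated molecules.

What does it cost to bend each partner into shape? The electronic distortion energy of partner A at B3LYP-D3(BJ)/def2-SVP in the gas phase, 18.7 kcal/mol, and that of partner B, 18.2 kcal/mol, are about the same. Against that cost stands an electronic interaction energy of -30.7 kcal/mol between the two distorted partners at the transition state at B3LYP-D3(BJ)/def2-SVP in the gas phase.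

One question remains. Where does the step end? In the calculation it closes with a reaction energy of -32.6 kcal/mol at B3LYP-D3(BJ)/def2-TZVP//B3LYP-D3(BJ)/def2-SVP in the gas phase, in electronic energy, between the separate, relaxed molecules of the two sides.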